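What is the barrier of this step, and which numbers can stand for it? The ring in which the bonds change has six atoms, and the step reads `Cl[C:5]1=[CH:3]CC[CH:6]=[CH:8]1.O=C(C(F)(F)F)[CH:2]=[CH2:1]>>O=C(C(F)(F)F)[C@@H:2]1[C@H:3]2CC[C@H:6]([CH:8]=[C:5]2Cl)[CH2:1]1`. Those six atoms are C3, C5, C8 and C6 of the chlorine-bearing ring and C2 and C1 of the partner that carries the trifluoroacetyl group. C5 bears the chlorine, and C2 bears the trifluoroacetyl group. The step drawn here, read from left to right, is a Diels-Alder reaction. C3-C2 and C6-C1 are the two bonds that form, and they close a ring through those six atoms. C3-C5 drops to a single bond, C8-C6 drops to a single bond, C2-C1 drops to a single bond, and C5-C8 rises to a double bond. The saddle point in the calculation is endo, with the carbonyl of the trifluoroacetyl group s-cis to the reacting C2-C1 double bond.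

How high does that saddle point lie? Above which starting point is its height counted? What do other levels give on the same geometries? Unless something else is named, an energy here is an electronic energy at ωB97M-V/def2-TZVP on geometries from B3LYP-D3(BJ)/def2-SVP in the gas phase and a barrier is counted from the separated molecules. On this footing the calculation gives a barrier of 13.6 kcal/mol at ωB97M-V/def2-TZVP//B3LYP-D3(BJ)/def2-SVP in the gas phase, in electronic energy, above the separated molecules.

The two partners also form a complex at the reactant end of the path, and this minimum is a starting point of its own. The same saddle point then carries a barrier of 18.8 kcal/mol at ωB97M-V/def2-TZVP//B3LYP-D3(BJ)/def2-SVP in the gas phase, in electronic energy, above the complex of the two partners. The distance between the two starting points also has a value at the level that made the geometries, and that level is a separate one. Counted from the complex of the two partners the barrier in electronic energy at B3LYP-D3(BJ)/def2-SVP in the gas phase is 8.0 kcal/mol higher than counted from the separated molecules. Keep basis-set superposition in mind: with a double-zeta basis, partners that sit close use each other's basis functions, so the complex and the saddle point both come out a few kcal/mol too low relative to the separated molecules.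

The next question concerns the level of theory, with the structures left as they are. The barrier in electronic energy above the separated molecules in the gas phase, always with the saddle point and the minima on both sides as optimised at B3LYP-D3(BJ)/def2-SVP, comes to 5.3 kcal/mol at B3LYP-D3(BJ)/def2-SVP, 12.8 kcal/mol at M06-2X/def2-TZVP, 15.4 kcal/mol at ωB97X-D/def2-TZVP and 13.6 kcal/mol at ωB97M-V/def2-TZVP. Two of these levels can now be set against the level that made the geometries. With B3LYP-D3(BJ)/def2-SVP as the reference, M06-2X/def2-TZVP//B3LYP-D3(BJ)/def2-SVP gives a barrier, counted from the separated molecules, that is 7.5 kcal/mol higher, in electronic energy in the gas phase. In the same way, with B3LYP-D3(BJ)/def2-SVP as the reference, ωB97X-D/def2-TZVP//B3LYP-D3(BJ)/def2-SVP gives a barrier, counted from the separated molecules, that is 10.1 kcal/mol higher, in electronic energy in the gas phase.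

The last question is where the step leads. The step has a -34.2 kcal/mol reaction energy at ωB97M-V/def2-TZVP//B3LYP-D3(BJ)/def2-SVP in the gas phase, in electronic energy, between the minima at the two ends of the path. The path has a -30.6 kcal/mol reaction energy at B3LYP-D3(BJ)/def2-SVP in the gas phase, in electronic energy, between the minima at the two ends of the path.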